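What has to happen for the ring in `COC(=O)C[C@@:1]1(c2ccccc2)[CH2:6][C:5](=O)[O:8]1>>COC(=O)C[C:1](c1ccccc1)=[O:8].O=[C:5]=[CH2:6]` to come apart, and how high is the barrier?

Start with the bonds. Nothing new has to be made between atoms that are apart: C6-C1 breaks and O8-C5 breaks. C6-C5 rises to a double bond and C1-O8 rises to a double bond.

Now look at where those bonds sit. The reactant carries a four-membered lactone ring. Going round it from C1, you reach C6, then C5, then O8, and then C1 again. C1 bears the phenyl ring and a methylene group carrying the methyl ester. C6 is the ring methylene, C5 is the lactone carbonyl carbon, with its unlabelled oxygen outside the ring, and O8 is the ring oxygen. The two bonds that break share no atom: they are opposite edges of the ring.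

Once both are cut, the ring atoms stand in two pairs. C1 and O8 make up the ketone carbonyl of the keto ester `COC(=O)C[C:1](=[O:8])c1ccccc1`, which keeps the phenyl ring and the ester arm. C6 and C5 leave as the ketene `[CH2:6]=[C:5]=O`, a methylene end joined to a carbonyl carbon. Read from right to left, the equation joins the ketene to the ketone, C6 to C1 and C5 to O8. C1 is a stereocentre in the reactant; in the keto ester it is a carbonyl carbon, and that stereocentre is gone. The phenyl ring and the methyl ester are drawn unchanged on both sides.

The structures give the bonds; the height of the barrier has to come from the calculation. Each number in a solvent rests on single points at the gas-phase geometries, in electronic energy at B3LYP-D3(BJ)/def2-SVP, and is set against the gas phase; the barrier is counted from the minimum at the reactant end of the path; up to 0.5 kcal/mol counts as about the same. For this fragmentation of the lactone, the calculation finds a barrier of 48.3 kcal/mol in the gas phase. Acetonitrile lowers the barrier by 0.2 kcal/mol in the conductor-like model and raises it by 0.3 kcal/mol in SMD: both count as about the same as in the gas phase. Toluene leaves the barrier unchanged to the tenth of a kcal/mol in the conductor-like model and raises it by 0.5 kcal/mol in SMD: both count as about the same as in the gas phase. Between the two solvents in the conductor-like model the barrier differs by 0.2 kcal/mol, which counts as about the same. By charge is meant the IAO charge. The labelled atoms are C1, C6, C5 and O8, the ring atoms of the lactone as drawn; at them C6-C1 breaks, O8-C5 breaks, C6-C5 rises to a double bond and C1-O8 rises to a double bond. Signs aside, the labelled atoms bear 0.18 e more charge at the transition state than at the reactant end of the path. In every 100 steps computed alike whose labelled atoms bear over 0.10 e more charge, signs aside, at the transition state, acetonitrile in the conductor-like model lowers the barrier in 62, raises it in 17 and leaves it about the same in 21: this step belongs to the 21 with about the same barrier; in SMD acetonitrile leaves this step's barrier about the same.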